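In the reactant of `C[C:8](=O)[N:3](C)/[CH:7]=[N:5]/C1OCCO1>>C[C:8](=O)[N:5](C1OCCO1)/[CH:7]=[N:3]/C`, N3 carries a methyl group and an acetyl group, whose carbonyl carbon is C8. The step drawn here, read from left to right, is a 1,3-shift of an acyl group between the two nitrogens of an amidine.

What else stands around the reacting atoms? C8 bears a methyl group and its carbonyl oxygen. C7 bears one hydrogen, has a single bond to N3 and is joined to N5 by a double bond. N5 carries a five-membered ring of three carbons and two oxygens, attached through the ring carbon that lies between the two oxygens. That ring carbon bears one hydrogen.

Which bonds change? C8-N3 breaks and C8-N5 forms, in the same step. N3-C7 rises to a double bond, and C7-N5 drops to a single bond.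

What does each nitrogen bear in the product? N5 holds the acetyl group and the ring, and N3 holds the methyl group beside its double bond to C7.

The geometries come from B3LYP-D3(BJ)/def2-SVP; the barriers, electronic energies in the gas phase, count from the reactant at its lowest located minimum. This step's barrier reads 42.3 kcal/mol at M06-2X/def2-TZVP and 40.3 kcal/mol at ωB97M-V/def2-TZVP, a move by -2.0 kcal/mol. In its class 86 steps are computed alike, median move -1.8 kcal/mol; eight of ten moves range from -2.2 kcal/mol to -1.4 kcal/mol: this step lies inside that span. On a next step computed alike the M06-2X/def2-TZVP barrier and the class's median together estimate the barrier that ωB97M-V/def2-TZVP would give, allowance 0.4 kcal/mol: in the class itself that held for eight of ten or more of the steps. If nothing is added, this step's barrier at M06-2X/def2-TZVP is 2.0 kcal/mol off the one at ωB97M-V/def2-TZVP; with the median added the sum reads 40.5 kcal/mol and misses by 0.2 kcal/mol: within the allowance. The 86 steps counted include this step.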